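Notes to self on `C/[N:1]=[N:9]/[CH:8]=[C:5]=O>>C[N:1]1[C:5](=O)[CH:8]=[N:9]1`. Start with what sits where in the reactant `C/[N:1]=[N:9]/[CH:8]=[C:5]=O`. N1 carries a methyl group and is doubly bonded to N9. N9 is singly bonded to C8, which bears one hydrogen. C8 is doubly bonded to C5, and C5 carries a doubly bonded oxygen, so C5 is the middle carbon of a ketene unit. The chain N1, N9, C8, C5 is open, with N1 and C5 as its two ends.

In the product `C[N:1]1[C:5](=O)[CH:8]=[N:9]1` those two ends are joined: N1-C5 forms. N9-N1 drops to a single bond, C8-N9 rises to a double bond, and C8-C5 drops to a single bond. The oxygen stays doubly bonded to C5 and the methyl group stays on N1. No bond breaks. At the saddle point the reacting atoms form a ring of four atoms.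

The saddle point and the minima on both sides of it were optimised at B3LYP-D3(BJ)/def2-SVP; each other level named below is a single point on those geometries. Convention for these notes: energies are given in electronic energy at B3LYP-D3(BJ)/def2-SVP in the gas phase, unless something else is named, and a barrier is counted from the minimum at the reactant end of the path.

Two things are open. How high is the barrier to this closure? How does that number differ between these levels for this one saddle point?

Shifts come before the absolute values. Taking the levels one by one, in electronic energy in the gas phase, the change from B3LYP-D3(BJ)/def2-SVP to M06-2X/def2-TZVP//B3LYP-D3(BJ)/def2-SVP raises the barrier, counted from the minimum at the reactant end of the path, by 4.5 kcal/mol. For the remaining level, in electronic energy in the gas phase, the change from B3LYP-D3(BJ)/def2-SVP to ωB97M-V/def2-TZVP//B3LYP-D3(BJ)/def2-SVP raises the barrier, counted from the minimum at the reactant end of the path, by 2.6 kcal/mol.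

Now the barriers themselves, in the same order of levels: on the geometries optimised at B3LYP-D3(BJ)/def2-SVP, the saddle point's and those of the minima on both sides, the barrier in electronic energy above the minimum at the reactant end of the path in the gas phase comes to 14.0 kcal/mol at B3LYP-D3(BJ)/def2-SVP, 18.5 kcal/mol at M06-2X/def2-TZVP and 16.5 kcal/mol at ωB97M-V/def2-TZVP.

What is the energy balance between the open chain and the closed product? At the geometry's own level the calculation finds a 1.3 kcal/mol reaction energy in electronic energy between the minima at the two ends of the path at B3LYP-D3(BJ)/def2-SVP in the gas phase. Next comes a 0.9 kcal/mol reaction energy in electronic energy between the minima at the two ends of the path at M06-2X/def2-TZVP//B3LYP-D3(BJ)/def2-SVP in the gas phase. The third entry is a -0.9 kcal/mol reaction energy in electronic energy between the minima at the two ends of the path at ωB97M-V/def2-TZVP//B3LYP-D3(BJ)/def2-SVP in the gas phase.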